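Here is the step, and you start with the groups on and next to its reacting atoms: `C=[C:4]1[C-:3](N)[C@@H:1](C)[N@H+:7]1C>>C=[C:4](/[C:3](N)=[CH:1]/C)[NH:7]C`. The bonds that change in this step: a carbon-nitrogen bond breaks and a carbon-carbon single bond becomes a double bond; the members of its class, steps that start from one molecule, drawn from a public data set and recomputed here, share this pattern. The class takes in which changing bonds share an atom and leaves out all else in a structure; in size the members go up to 10 non-hydrogen atoms. What do you see on the left? You see a ring of four atoms: C1, C3, C4 and N7. Take these atoms one at a time. C1 bears one hydrogen and a methyl group, and it is a stereocentre as drawn. C3, bonded to C1, bears an amino group and carries the formal negative charge. C4 bears a methylene end through an exocyclic double bond. N7 bears one hydrogen and a methyl group, carries the formal positive charge, and is bonded to both C1 and C4. Where do the charges stand, then? They stand on two atoms of the same ring, with C1 between them. Which ring bond is lost? N7-C1 breaks, so the ring opens. Which bond gains an order? C3-C1 rises to a double bond. What is new on the right? You now have an open, uncharged chain. C1 is doubly bonded to C3 and is a stereocentre no more, and N7 is a neutral amine nitrogen, attached to the chain through C4 alone. Measured from the minimum at the reactant end of the path, the two barriers share one level, B3LYP-D3(BJ)/def2-SVP in the gas phase, which also gave geometries and harmonic frequencies; in this class one molecule passes through the saddle point. To the electronic barrier is added the change in zero-point energy, the energy that a molecule's vibrations keep even at absolute zero. -1.2 kcal/mol: that is the correction of this step, whose barrier is 6.0 kcal/mol in electronic energy and 4.8 kcal/mol with zero-point energy. Counted over 74 of the class's steps, the correction has a median of -1.1 kcal/mol; the middle four fifths reach from -1.4 kcal/mol to -0.7 kcal/mol; the step told here lies inside that range. With only the electronic barrier of a further step in hand: take off 1.1 kcal/mol, keep 0.4 kcal/mol as margin; at least four of five counted steps lay inside. Applied here the rule yields 4.9 kcal/mol, the calculation 4.8 kcal/mol; that leaves 0.1 kcal/mol, which is inside the margin.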